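The bonds to make and break stand in this drawing, `Fc1cc(F)cc(S[C:6]([O:4][CH2:2][CH:7]=[CH2:8])=[S:3])c1>>Fc1cc(F)cc(S[C:6](=[O:4])[S:3][CH2:8][CH:7]=[CH2:2])c1`: S3-C8 forms and O4-C2 breaks. As drawn, from left to right, this step is a [3,3] rearrangement of an O-allylic thiono compound to the S-allylic thiolo compound, drawn as one step.

The reactant has a central carbon, C6, that bears three atoms: S3 through a double bond, O4 through a single bond, and a further sulfur, unlabelled, through a single bond. That further sulfur links C6 to a benzene ring with two fluorines, each meta to the sulfur. O4 carries a three-carbon chain: C2 is a methylene carbon bonded to O4, C7 is a carbon with one hydrogen, and C8 is the terminal methylene carbon, double-bonded to C7. The chain has no substituent on any of its three carbons. On the way to the product, C6-O4 rises to a double bond and S3-C6 drops to a single bond. In the chain, C7-C8 drops to a single bond and C2-C7 rises to a double bond. The chain of the product is joined to S3 through C8, and C2 is its terminal methylene carbon. At the saddle point the reacting atoms form a ring of six atoms, boat in shape.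

Every barrier here is an electronic energy at B3LYP-D3(BJ)/def2-SVP; barriers are heights above the reactant at its lowest located minimum; nothing was optimised in a solvent model: the gas-phase geometries are kept, and the energy in such a model is computed on them as they are. This step's barrier is 25.4 kcal/mol in the gas phase and 24.5 kcal/mol in a conductor-like polarizable continuum model of toluene; that makes a shift of -0.9 kcal/mol. Taking the 367 counted steps of the class together, this change of medium moves the barrier by -0.9 kcal/mol in the median; -1.3 kcal/mol to -0.3 kcal/mol covers eight of ten steps; this step belongs to those counted and lies within that span. As for a further step of this class, to get the barrier in the conductor-like model of toluene, take 0.9 kcal/mol off the one in the gas phase; the margin on that is 0.6 kcal/mol (so far does the span reach from its median); the margin is as wide as the shift scatters in the class and says nothing of a model's accuracy; with 0.6 kcal/mol of margin on 0.9 kcal/mol, eight cases of ten share the sign of the shift, while its size runs from -1.3 kcal/mol to -0.3 kcal/mol. For the step at hand, 25.4 kcal/mol less 0.9 kcal/mol gives 24.5 kcal/mol, the very value computed in the conductor-like model of toluene, to the tenth; the barrier in the gas phase, left as it is, lies 0.9 kcal/mol from the value computed in the conductor-like model of toluene.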